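I start with the drawing: `O=[C:5]=[C:9](F)F.FC(F)(F)[C:6]#[C:1]C1CCC1>>O=[C:5]1[C:9](F)(F)[C:6](C(F)(F)F)=[C:1]1C1CCC1`. On the left, C5 carries the oxygen and is double-bonded to C9. C9 carries two fluorine atoms. In the alkyne, C6 carries the trifluoromethyl group, and C1 carries a four-membered carbon ring. Two bonds must form: C9-C6 and C5-C1. C9-C5 drops to a single bond. C1-C6 is drawn as a triple bond on the left and as a double bond on the right. In the product, C5, C9, C6 and C1 make up a four-membered ring, and C5 still bears its oxygen. As drawn, from left to right, this step is a [2+2] cycloaddition of a ketene with an alkyne to a cyclobutenone.

Now I turn to the energies. How high is the saddle point on this path? How much energy separates the two sides? And how far do those numbers differ from level to level on the same structures?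

I fix the structures now. The saddle point and the minima on both sides were optimised at B3LYP-D3(BJ)/def2-SVP. Every other level here is a single point on those geometries. Unless something else is named, an energy here is an electronic energy at B3LYP-D3(BJ)/def2-SVP in the gas phase and a barrier is counted from the separated molecules. I begin with the level of the geometry. The calculation finds a 5.3 kcal/mol barrier at B3LYP-D3(BJ)/def2-SVP in the gas phase, in electronic energy, above the separated molecules. The whole step comes out with a reaction energy of -74.2 kcal/mol at B3LYP-D3(BJ)/def2-SVP in the gas phase, in electronic energy, between the separate, relaxed molecules of the two sides.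

Now I change the level and leave the structures alone. Next is M06-2X/6-31G(d). Its single points yield a 7.1 kcal/mol barrier at M06-2X/6-31G(d)//B3LYP-D3(BJ)/def2-SVP in the gas phase, in electronic energy, above the separated molecules. For the whole step they yield a reaction energy of -76.9 kcal/mol at M06-2X/6-31G(d)//B3LYP-D3(BJ)/def2-SVP in the gas phase, in electronic energy, between the separate, relaxed molecules of the two sides. I set that barrier against the one from the level of the geometry. From B3LYP-D3(BJ)/def2-SVP to M06-2X/6-31G(d)//B3LYP-D3(BJ)/def2-SVP the barrier, counted from the separated molecules, rises by 1.8 kcal/mol; both barriers are in electronic energy in the gas phase.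

One name remains: ωB97M-V/def2-TZVP. I take it in the same way, on the same structures. Its single points yield a 10.4 kcal/mol barrier at ωB97M-V/def2-TZVP//B3LYP-D3(BJ)/def2-SVP in the gas phase, in electronic energy, above the separated molecules. The whole step stands at a reaction energy of -73.9 kcal/mol at ωB97M-V/def2-TZVP//B3LYP-D3(BJ)/def2-SVP in the gas phase, in electronic energy, between the separate, relaxed molecules of the two sides. I make the same check against the level of the geometry. From B3LYP-D3(BJ)/def2-SVP to ωB97M-V/def2-TZVP//B3LYP-D3(BJ)/def2-SVP the barrier, counted from the separated molecules, rises by 5.1 kcal/mol; both barriers are in electronic energy in the gas phase.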